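Take the bonds to be made and broken in `C[B:4](C)[O:6][CH:2]=[CH2:5].[CH2:9]=[O:7]>>C[B:4](C)[O:7][CH2:9][CH2:5][CH:2]=[O:6]`: C5-C9 and B4-O7 form, and O6-B4 breaks. The step drawn here, read from left to right, is an aldol addition of a boron enolate to an aldehyde over a ring of six in which boron passes from the enolate's oxygen to the aldehyde's. What are you starting from? On the left stands `[CH2:5]=[CH:2][O:6][B:4](C)C`, the boron enolate: B4 carries two methyl groups and is bonded to O6, and O6 is bonded to C2, which bears one hydrogen and a double bond to the methylene end C5. Its partner `[CH2:9]=[O:7]` is formaldehyde, with C9 double-bonded to O7 and carrying two hydrogens. And on the right? You find one molecule, `C[B:4](C)[O:7][CH2:9][CH2:5][CH:2]=[O:6]`, an aldehyde whose carbon C2 is double-bonded to O6 and bears a chain of two methylene groups, C5 and C9, ending at O7, which is bonded to B4. You can also read this off the drawing: C2-O6 rises to a double bond, C5-C2 drops to a single bond, and O7-C9 drops to a single bond. By reaction energy is meant the difference between the separate, relaxed molecules of the two sides; electronic energies in the gas phase are used throughout; one set of geometries, optimised at B3LYP-D3(BJ)/def2-SVP, serves both levels. From B3LYP/def2-SVP to B3LYP-D3(BJ)/def2-SVP this step's reaction energy goes from -29.6 kcal/mol to -33.5 kcal/mol, a shift of -3.9 kcal/mol. Among the 54 steps counted for this class, the median shift is -5.6 kcal/mol, with eight of ten between -7.0 kcal/mol and -2.9 kcal/mol; this step is among those counted and lies inside that span. For a further step of this class, its reaction energy at B3LYP/def2-SVP less 5.6 kcal/mol stands for the one at B3LYP-D3(BJ)/def2-SVP, give or take 2.7 kcal/mol, as far as that span reaches from the median; it is the shift's spread that the margin measures: how near either level comes to the true value is another matter. On this step: -29.6 kcal/mol less 5.6 kcal/mol gives -35.2 kcal/mol, against -33.5 kcal/mol at B3LYP-D3(BJ)/def2-SVP; the two values lie 1.7 kcal/mol apart, inside the margin.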